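I start with what is drawn. The hydroxymethyl member is `[CH2:1]=[NH+:8][CH2-:7].C/[CH:4]=[CH:6]/CO>>C[C@H:4]1[CH2:1][NH:8][CH2:7][C@@H:6]1CO`. The methoxy member is `[CH2:1]=[NH+:8][CH2-:7].CO/[CH:6]=[CH:4]/C>>CO[C@H:6]1[CH2:7][NH:8][CH2:1][C@@H:4]1C`. The dipole `[CH2:1]=[NH+:8][CH2-:7]` is the same in both. C1 and C7 are its carbon ends and N8 is its middle atom. N8 carries the formal plus charge and C7 the formal minus charge. Each alkene has a methyl group on C4. That stays fixed too.

The change sits on C6. One member has a hydroxymethyl group there, the other a methoxy group. Now I locate C6 relative to the reaction. C4 takes the new bond C1-C4. C6 takes the new bond C7-C6. C1-N8 drops to a single bond, and so does C4-C6. The changed group therefore stands directly on an atom that gains a bond. I commit to that reading. In the methoxy member, oxygen is bonded to C6 itself. In the hydroxymethyl member, oxygen stands one carbon away from C6.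

The forecaster reasoned that the dipole would engage best with a strongly polarized alkene. It judged that the hydroxymethyl alkene would behave like a plain dialkyl alkene and would stay comparatively inert. The forecaster expected the methoxy group to raise the filled orbital of the alkene and to improve its match with the empty orbital of the dipole. The forecaster concluded that the methoxy member should have the lower barrier and expected a definite gap between the two.

Unless the sentence names something else, read every energy as electronic energy at ωB97M-V/def2-TZVP on geometries from B3LYP-D3(BJ)/def2-SVP in the gas phase and every barrier as measured from the separated molecules. On the direction of the effect: the blind forecast that the methoxy member would have the lower barrier does not hold: the barrier in electronic energy above the separated molecules at ωB97M-V/def2-TZVP//B3LYP-D3(BJ)/def2-SVP in the gas phase for the methoxy member, 4.1 kcal/mol, is higher than that for the hydroxymethyl member, 1.8 kcal/mol. The blind forecast of 2.0 kcal/mol for the gap by which the methoxy member would lie below the other, both barriers taken in electronic energy above the separated molecules at ωB97M-V/def2-TZVP//B3LYP-D3(BJ)/def2-SVP in the gas phase, came out 4.3 kcal/mol too large. In the calculation, the barrier in electronic energy above the separated molecules at ωB97M-V/def2-TZVP//B3LYP-D3(BJ)/def2-SVP in the gas phase of the hydroxymethyl member lies 2.3 kcal/mol below that of the methoxy member.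

Now I look at each member's endo transition state, with five reacting atoms in the ring. Endo and exo go by the alkene's methyl group here, and not by the group that is varied. Bond orders are Wiberg bond orders in the IAO basis and charges are IAO charges, at B3LYP-D3(BJ)/def2-SVP. I take the two forming bonds in turn, C7-C6 at the changed atom and then C1-C4. C1-C4 and C7-C6 are about equally far along at the transition state of the hydroxymethyl member. At the transition state of the methoxy member, C1-C4 and C7-C6 are about equally far along. Across the pair, the two members are about the same in the share of its change in bond order that C1-C4 has made, the share of its change in bond order that C7-C6 has made, the charge on C1 and the charge on C7, all at the transition state. I move to the alkene carbons. On the changed atom itself, the charge on C6 at the transition state of the hydroxymethyl member, -0.19 e, is more negative than that at the transition state of the methoxy member, 0.02 e. On the carbon with the methyl group, the charge on C4 at the transition state of the hydroxymethyl member, -0.15 e, is more positive than that at the transition state of the methoxy member, -0.18 e. Next, the position on the path: the transition state is early in both members.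

Where does the step end? It closes the ring of five atoms in `C[C@H]1CNC[C@@H]1CO` and in `CO[C@H]1CNC[C@@H]1C`. The reaction energy in electronic energy between the separate, relaxed molecules of the two sides at ωB97M-V/def2-TZVP//B3LYP-D3(BJ)/def2-SVP in the gas phase for the hydroxymethyl member, -75.5 kcal/mol, is lower than that for the methoxy member, -70.7 kcal/mol. One more pair of barriers remains: the barrier in electronic energy above the separated molecules at B3LYP-D3(BJ)/def2-SVP in the gas phase for the hydroxymethyl member, -0.8 kcal/mol, is lower than that for the methoxy member, 2.1 kcal/mol.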